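`CC(=O)[C:6](C)=[N+:1]=[N-:7].FC(F)(F)[N:5]=[CH2:3]`

How far can one group on N5 move the barrier of this ring closure? Trifluoromethyl member, as drawn: `CC(=O)[C:6](C)=[N+:1]=[N-:7].FC(F)(F)[N:5]=[CH2:3]>>CC(=O)[C@@:6]1(C)[N:1]=[N:7][N:5](C(F)(F)F)[CH2:3]1`. Cyclopropyl member, as drawn: `CC(=O)[C:6](C)=[N+:1]=[N-:7].C1CC1[N:5]=[CH2:3]>>CC(=O)[C@:6]1(C)[N:1]=[N:7][N:5](C2CC2)[CH2:3]1`. Both start from the same partner, `CC(=O)[C:6](C)=[N+:1]=[N-:7]`. Two bonds form, C6-C3 and N7-N5, and the five-membered ring C6, N1, N7, N5, C3 closes. C3-N5 drops to a single bond, and C6-N1 drops to a single bond as well. The one change is the group on N5, and N5 is itself an atom that gains a bond in this step: the change sits directly on a reacting atom, not next to one.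

Open questions for later me. How high is each barrier? How long is each new bond at the transition state? Which of the two new bonds has come further in each member?

Energy convention for these notes: the setting, unless another is named: electronic energy, ωB97M-V/def2-TZVP//B3LYP-D3(BJ)/def2-SVP, the gas phase, with a barrier measured from the separated molecules. In the calculation, going from the trifluoromethyl member to the cyclopropyl member raises the barrier in electronic energy above the separated molecules at ωB97M-V/def2-TZVP//B3LYP-D3(BJ)/def2-SVP in the gas phase by 8.6 kcal/mol, from 11.6 kcal/mol to 20.2 kcal/mol.

Now the transition states. Shape note: in each member the reacting atoms form a ring of five atoms, and the carbonyl group on C6 is s-trans. Start with N7-N5, the new bond on the changed atom: N7-N5 at the transition state of the cyclopropyl member, 2.12 Å, is shorter than that bond at the transition state of the trifluoromethyl member, 2.25 Å. Then the other new bond: C6-C3 at the transition state of the cyclopropyl member, 2.04 Å, is longer than that bond at the transition state of the trifluoromethyl member, 1.99 Å.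

Next, progress along the path. Bond orders are Wiberg bond orders in the IAO basis, at B3LYP-D3(BJ)/def2-SVP. Within each member, C6-C3 is further along than N7-N5 at the transition state of the trifluoromethyl member, and at the transition state of the cyclopropyl member, N7-N5 is less advanced than C6-C3. Across the pair, the mean share of their change in bond order that the two forming bonds have made at the transition state of the trifluoromethyl member, 38%, and that at the transition state of the cyclopropyl member, 40%, are about the same. On how evenly the two bonds change, the synchronicity at the transition state of the trifluoromethyl member, 0.64, is smaller than that at the transition state of the cyclopropyl member, 0.77. As for the place on the path, the transition state is early in both members.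

With the ring closed, the reaction energy in electronic energy between the separate, relaxed molecules of the two sides at ωB97M-V/def2-TZVP//B3LYP-D3(BJ)/def2-SVP in the gas phase for the cyclopropyl member, -24.2 kcal/mol, is lower than that for the trifluoromethyl member, -23.0 kcal/mol. One more energy comparison, from the level of the geometries: the barrier in electronic energy above the separated molecules at B3LYP-D3(BJ)/def2-SVP in the gas phase for the cyclopropyl member, 18.2 kcal/mol, is higher than that for the trifluoromethyl member, 9.8 kcal/mol.

Does the N7-N5 distance at the transition state go with the barrier?

In this pair the lower barrier in electronic energy above the separated molecules at ωB97M-V/def2-TZVP//B3LYP-D3(BJ)/def2-SVP in the gas phase goes with the longer N7-N5 distance at the transition state.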